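`C/[CH:6]=[N+:2](/C)[O-:4].CC(C)/[CH:1]=[CH:7]\C`

Notes to self on this step. The nitrone carbon C6 carries a methyl group and one hydrogen, and N2 carries a methyl group and O4, with a formal plus on N2 and a formal minus on O4. On the alkene, C1 bears the isopropyl group and C7 bears a methyl group, each with one hydrogen. Drawn out, the reaction is `C/[CH:6]=[N+:2](/C)[O-:4].CC(C)/[CH:1]=[CH:7]\C>>CC(C)[C@@H:1]1[C@H:6](C)[N:2](C)[O:4][C@@H:7]1C`.

As drawn, from left to right, this step is a 1,3-dipolar cycloaddition of a nitrone to an alkene.

C6-C1 forms and O4-C7 forms, so C1, C6, N2, O4 and C7 close into a five-membered ring. C6-N2 and C1-C7 each drop to a single bond. The transition state is the exo one, with a ring of five reacting atoms.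

What should the climb look like from the structures alone? The forecaster reasoned that an alkene with only alkyl groups would offer no strong polarization to lower the barrier. The isopropyl group on C1 should raise it somewhat against a terminal alkene. Alkyl groups on both partners were expected to slow the addition slightly. The forecaster thought that trading two pi bonds for two sigma bonds would be strongly exothermic. Four adjacent substituted ring positions should eat into that slightly, but the new carbon-carbon and carbon-oxygen bonds should still outweigh them.

Time to fix the convention: energies are given in electronic energy at ωB97M-V/def2-TZVP//B3LYP-D3(BJ)/def2-SVP in the gas phase and a barrier is counted from the separated molecules, unless something else is named. For the climb to the saddle point, the calculation gives a barrier of 16.9 kcal/mol in electronic energy above the separated molecules at ωB97M-V/def2-TZVP//B3LYP-D3(BJ)/def2-SVP in the gas phase. The blind forecast of 16.0 kcal/mol for the barrier in electronic energy above the separated molecules at ωB97M-V/def2-TZVP//B3LYP-D3(BJ)/def2-SVP in the gas phase proved 0.9 kcal/mol too low, which counts as a hit.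

Now keep the geometries and swap the energy method. Keeping the structures of the saddle point and of the minima on both sides as B3LYP-D3(BJ)/def2-SVP gave them, the barrier in electronic energy above the separated molecules in the gas phase is 11.6 kcal/mol at B3LYP-D3(BJ)/def2-SVP, 17.3 kcal/mol at B3LYP-D3(BJ)/def2-TZVP, 15.3 kcal/mol at M06-2X/6-311+G(d,p), 12.5 kcal/mol at M06-2X/6-31G(d) and 16.9 kcal/mol at ωB97M-V/def2-TZVP. Next, each method goes against the one that made the geometries. With B3LYP-D3(BJ)/def2-SVP as the reference, B3LYP-D3(BJ)/def2-TZVP//B3LYP-D3(BJ)/def2-SVP gives a barrier, counted from the separated molecules, that is 5.7 kcal/mol higher, in electronic energy in the gas phase. Then, with B3LYP-D3(BJ)/def2-SVP as the reference, M06-2X/6-311+G(d,p)//B3LYP-D3(BJ)/def2-SVP gives a barrier, counted from the separated molecules, that is 3.7 kcal/mol higher, in electronic energy in the gas phase. In the third comparison, with B3LYP-D3(BJ)/def2-SVP as the reference, M06-2X/6-31G(d)//B3LYP-D3(BJ)/def2-SVP moves the barrier, counted from the separated molecules, by no more than 0.9 kcal/mol, in electronic energy in the gas phase: the two values count as about the same.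

Where does the step lead? It leads to the closed ring of the product. The calculation finds a reaction energy that comes to -24.9 kcal/mol in electronic energy between the minima at the two ends of the path at ωB97M-V/def2-TZVP//B3LYP-D3(BJ)/def2-SVP in the gas phase. I also note a reaction energy that comes to -18.8 kcal/mol in electronic energy between the minima at the two ends of the path at B3LYP-D3(BJ)/def2-SVP in the gas phase. Last comes a reaction energy that comes to -30.2 kcal/mol in electronic energy between the separate, relaxed molecules of the two sides at ωB97M-V/def2-TZVP//B3LYP-D3(BJ)/def2-SVP in the gas phase. The blind forecast of -27.0 kcal/mol for the reaction energy in electronic energy between the separate, relaxed molecules of the two sides at ωB97M-V/def2-TZVP//B3LYP-D3(BJ)/def2-SVP in the gas phase proved 3.2 kcal/mol too high.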